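Let us put the reactant on the board, `CC(C)(O)/[CH:8]=[C:1](/[O:9]C)[NH2:2]`, and read it as drawn. C1 and C8 are joined by a double bond. C1 carries two heteroatoms, the amino nitrogen N2 and the methoxy oxygen O9. C8 carries one hydrogen and, next to it, the carbon with two methyl groups and a hydroxyl group. Now the product, `CC(C)(O)[CH:8]([O:9]C)[C-:1]=[NH2+:2]`. The methoxy group has moved over to the neighbouring carbon: C8-O9 forms and C1-O9 breaks. C1-C8 drops to a single bond, and C1 is drawn with a negative charge and a double bond to N2, which is drawn positive. The three atoms C1, C8 and O9 make up a ring of three at the transition state, so the oxygen bridges the two carbons as it goes across.

What would one say from the drawing alone? The forecaster reasoned that the nitrogen lone pair could support C1 once the oxygen starts to leave, so it expected the loosening of C1-O9 to come before the making of C8-O9. It pictured one saddle point, but it expected the path to show two phases, departure and then attachment. The forecaster argued that the product is a carbene written as an ylide and should cost a great deal to make. The forecaster concluded that the transition state should therefore be late, with the oxygen largely handed over. For the barrier the forecaster thought of the energy cost of the product plus an increment for the way back.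

Now we walk the path. Two conventions go on the board beforehand: by bond order is meant the Wiberg bond order in the IAO basis, and what follows is electronic energy at B3LYP-D3(BJ)/def2-SVP in the gas phase wherever nothing else is named, with each barrier counted from the minimum at the reactant end of the path.

We look at the top, where the oxygen sits between its two carbons: at 55% of the stretch of the path in which the bonds change the electronic energy at B3LYP-D3(BJ)/def2-SVP in the gas phase is 85.5 kcal/mol above the minimum at the reactant end of the path, with C8-O9 at 1.91 Å (bond order 0.47), C1-O9 at 1.85 Å (0.47). For the climb as a whole the calculation gives a barrier of 85.5 kcal/mol in electronic energy above the minimum at the reactant end of the path at B3LYP-D3(BJ)/def2-SVP in the gas phase. On the same geometry it gives a barrier of 87.2 kcal/mol in electronic energy above the minimum at the reactant end of the path at ωB97M-V/def2-TZVP//B3LYP-D3(BJ)/def2-SVP in the gas phase. On the height: the blind forecast of 55.0 kcal/mol for the barrier in electronic energy above the minimum at the reactant end of the path at B3LYP-D3(BJ)/def2-SVP in the gas phase came out 30.5 kcal/mol too low.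

Where does that top stand among the bond changes? On the position: the blind forecast that the transition state would be late does not hold: judged by how far the bond changes have come, the transition state is central.

And which of the two oxygen bonds moves when? The calculation tells us that C1-O9 reaches half of its change at 50% of the stretch of the path in which the bonds change, and that C8-O9 reaches half of its change at 57% of that stretch. On the sequence: the blind forecast that C1-O9 would change before C8-O9 along the path has the numbers leaning in its favour: they put C1-O9 ahead, though not by enough on every measure for a firm call. On the shape of the path: the forecast that the path would run in two stages does not hold: the path has a single stage.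

What remains is the product end, where we ask how the oxygen stands with respect to its new carbon and its old one: at 98% of the stretch of the path in which the bonds change the electronic energy at B3LYP-D3(BJ)/def2-SVP in the gas phase is 62.6 kcal/mol above the minimum at the reactant end of the path, with C8-O9 at 1.53 Å (bond order 0.88), C1-O9 at 2.08 Å (0.13).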